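I start with the drawn step: `COC[S-:7].COC(OC)[S:8][S:4]C>>COC[S:7][S:8]C(OC)OC.C[S-:4]`. I read the neighbours of the reacting atoms. S7 is the anionic sulfur. It sits on a methylene carbon, and that carbon bears one methoxy group. S8 sits on a carbon that bears two methoxy groups and one hydrogen. S4 bears a methyl group. I name the two molecules: partner A is `COC[S-:7]`, which bears S7, and partner B is `COC(OC)[S:8][S:4]C`, which bears S4 and S8.

Now the bonds. S7-S8 forms. S8-S4 breaks. That makes one bond formed and one bond broken, and both meet at S8. As drawn, from left to right, this step is a thiol-disulfide exchange, in which a thiolate attacks one sulfur of a disulfide and the other sulfur leaves as a thiolate. This calculation treats one thiolate anion and one disulfide in a continuum model of the solvent, with no explicit solvent molecule and with no thiol or added base.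

I write down what is open. Which partner gives electrons? What does the saddle point look like? How high is it? What does it cost to bend each partner into shape? Where does the step end?

I take the geometry now. The bond that has to break begins with S8-S4 measuring 2.09 Å at the reactant end of the path. The bond that has to form ends with S7-S8 measuring 2.09 Å at the product end of the path. The optimised saddle point has a single imaginary frequency of 112i cm-1, with lengths of 2.43 Å for S7-S8 and 2.55 Å for S8-S4 at the transition state.

Next I want bond orders. Charges are IAO charges and bond orders are Wiberg bond orders in the IAO basis, at B3LYP-D3(BJ)/ma-def2-SVP (with p functions on hydrogen). How far has each bond come? The saddle point holds an S7-S8 bond order of 0.55 at the transition state and an S8-S4 bond order of 0.44. S7-S8 has made 55% of its change in bond order. S8-S4 has made 56% of its change in bond order. Where does that put the structure between reactant and product? This is a central transition state. I record a synchronicity of 0.99 at the transition state beside it.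

Back to the electrons. I compare each sulfur with itself. For the attacking sulfur I set S7 with a charge of -0.89 e at the reactant end of the path beside S7 with a charge of -0.35 e at the transition state. For the leaving sulfur I set S4 with a charge of 0.00 e at the reactant end of the path beside S4 with a charge of -0.47 e at the transition state. For the sulfur in the middle I set S8 with a charge of -0.08 e at the reactant end of the path beside S8 with a charge of -0.10 e at the transition state. On direction, partner A has given up 0.60 e of charge at the transition state, and partner B has taken up 0.60 e of charge at the transition state.

Now I turn to energy. Here the level is ωB97M-V/def2-TZVP//B3LYP-D3(BJ)/ma-def2-SVP (with p functions on hydrogen) in a conductor-like polarizable continuum model of water, energies are told in electronic energy and a barrier is measured from the separated molecules, save where something else is named; the geometries were optimised in that medium too. How high is the saddle point? The calculation gives a 9.9 kcal/mol barrier above the separated molecules, in electronic energy at ωB97M-V/def2-TZVP//B3LYP-D3(BJ)/ma-def2-SVP (with p functions on hydrogen) in a conductor-like polarizable continuum model of water. I keep that number and go to the cost of bending each partner, and to what their contact returns. The 0.3 kcal/mol of electronic energy to distort partner A, the 21.9 kcal/mol of electronic energy to distort partner B and the electronic interaction energy of -20.1 kcal/mol between them add up to the barrier of 2.1 kcal/mol in electronic energy above the separated molecules at B3LYP-D3(BJ)/ma-def2-SVP (with p functions on hydrogen) in a conductor-like polarizable continuum model of water.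

One question remains: where does the step end? The step closes with a reaction energy that comes to 2.9 kcal/mol between the separate, relaxed molecules of the two sides, in electronic energy at ωB97M-V/def2-TZVP//B3LYP-D3(BJ)/ma-def2-SVP (with p functions on hydrogen) in a conductor-like polarizable continuum model of water.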